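`c1ccc([C:2]#[N+:4][S-:1])cc1.FC(F)(F)C[C:3]#[CH:5]>>FC(F)(F)C[c:3]1[c:2](-c2ccccc2)[n:4][s:1][cH:5]1`

`c1ccc([C:2]#[N+:4][S-:1])cc1.COC(=O)CC[C:3]#[CH:5]>>COC(=O)CC[c:3]1[c:2](-c2ccccc2)[n:4][s:1][cH:5]1`

One class holds both reactions shown: taken from left to right as drawn, either one is a 1,3-dipolar cycloaddition of a nitrile sulfide to an alkyne.

Both left-hand sides hold the same nitrile sulfide: a phenyl group on C2, a triple bond from C2 to N4, and S1 bonded to N4, with a formal positive charge on N4 and a formal negative charge on S1. Its partner in each reaction is a terminal alkyne, with C3 triple-bonded to C5; C5 carries hydrogen and C3 carries a methylene carbon. Each right-hand side is a single neutral molecule built on a five-membered ring of one sulfur, one nitrogen and three carbon atoms. That ring runs from S1 through N4, C2, C3 and C5 back to S1. C2-C3 and S1-C5 are the new bonds, present on the right-hand side and absent on the left. No bond between two atoms is gone, but C2-N4 and C3-C5, drawn triple on the left, are aromatic ring bonds on the right, and the formal charges on N4 and S1 are gone. The one changed group hangs on the methylene carbon: a trifluoromethyl group in the trifluoromethyl member, a (methoxycarbonyl)methyl group in the (methoxycarbonyl)methyl member. On both sides of each reaction, that methylene carbon stands between the changed group and C3, so the group sits not on an atom whose bonds change but on a neighbour of one.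

The structures of reactants and products were optimised once, at B3LYP-D3(BJ)/def2-SVP, and both levels use them; both reaction energies are defined alike: the difference between the separate, relaxed molecules of the two sides, with the left-hand side subtracted; a difference of 1.0 kcal/mol or less is too close to call; above that, the lower reaction energy is the more negative or less positive one; the four reaction energies are electronic energies, computed for the gas phase. The trifluoromethyl member's reaction energy at B3LYP-D3(BJ)/def2-SVP amounts to -80.6 kcal/mol, the (methoxycarbonyl)methyl member's to -78.6 kcal/mol; the difference comes to 2.0 kcal/mol, and the lower value belongs to the trifluoromethyl member. The reaction energies at B3LYP-D3(BJ)/def2-TZVP are -76.7 kcal/mol (the trifluoromethyl member) and -75.0 kcal/mol (the (methoxycarbonyl)methyl member); the difference comes to 1.7 kcal/mol, and the lower value belongs to the trifluoromethyl member. The difference, the (methoxycarbonyl)methyl member's reaction energy less the trifluoromethyl member's, is itself a reaction energy: that of a formal exchange, the (methoxycarbonyl)methyl member's reaction run forwards and the trifluoromethyl member's run backwards. The trifluoromethyl member's reaction energy shifts by +3.9 kcal/mol between B3LYP-D3(BJ)/def2-SVP and B3LYP-D3(BJ)/def2-TZVP; the (methoxycarbonyl)methyl member's shifts by +3.6 kcal/mol; that takes the difference from +2.0 kcal/mol to +1.7 kcal/mol: a change of 0.3 kcal/mol. The count for this class covers 434 pairs built from 325 reactions: the median shift of a reaction energy is 2.8 kcal/mol in size, the median change of a difference 0.3 kcal/mol; eight in ten differences change by 0.8 kcal/mol or less; a lower member is named at B3LYP-D3(BJ)/def2-SVP in 229 pairs; at B3LYP-D3(BJ)/def2-TZVP that member stays lower in 213, gives way in none, and the call is too close in 16; this pair was itself counted for the class. If a further pair from the class is to be judged, the difference at B3LYP-D3(BJ)/def2-TZVP can be put equal to the one at B3LYP-D3(BJ)/def2-SVP, a rule that is off by 0.8 kcal/mol or less eight times out of ten; in 213 of the 229 ranked pairs the lower member stays the same; for a single reaction energy the median shift is 2.8 kcal/mol: at least twice a difference's 0.3 kcal/mol; whether either level is right in itself, these counts do not say. Carried over unchanged, this pair's difference would be off by 0.3 kcal/mol, within the 0.8 kcal/mol allowed; and the trifluoromethyl member keeps the lower reaction energy from B3LYP-D3(BJ)/def2-SVP to B3LYP-D3(BJ)/def2-TZVP.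

How often such an estimate holds was counted on some computed cases of the class; for further cases it may hold less often.

B3LYP-D3(BJ)/def2-TZVP puts the reaction energies too high: on the same geometries ωB97M-V/def2-TZVP gives -86.6 kcal/mol for the trifluoromethyl member and -84.6 kcal/mol for the (methoxycarbonyl)methyl member.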